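`C(C[S:9][c:5]1nn[c:8]([n:4]1-[c:10]1[c:3]2[n:7]c(ccc2cc[cH:2]1)C)[CH3:6])(=O)Nc1c(cc(cc1)S(=O)(N)=O)Cl`

Beside the bond N4-C10 stand the neighbours that matter in this molecule, a quinoline on one side and a triazole on the other: `C(C[S:9][c:5]1nn[c:8]([n:4]1-[c:10]1[c:3]2[n:7]c(ccc2cc[cH:2]1)C)[CH3:6])(=O)Nc1c(cc(cc1)S(=O)(N)=O)Cl`. Next to the axis, C3 belongs to a fused ring, C2 bears a hydrogen, C8 bears a methyl group and C5 bears a sulfur substituent. The methyl group on C8 carries H6, and the hydrogen on C2 is H2. The sulfur S9 leads through a methylene and an amide to a benzene ring bearing a chlorine and a sulfonamide, and that long tail swings along with the triazole. N7 is the quinoline ring nitrogen, bonded to C3. The source of the geometries and energies is the neural network potential OrbMol v2. Nothing in the drawing forms or breaks here; the start and the end carry the same bonds, and the whole event is a rotation about N4-C10. The step is a rotation about the bond that joins two aromatic rings, through the plane. On paper, the triazole has to carry both of its neighbours past both neighbours on the quinoline.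

The drawing leaves several things open. How far out of line do the two rings sit at the start and at the end, and how flat do they get on the way? How near do H6 and H2 come, and what does S9 meet on the other side? Does the hinge stretch, open, or both? And what does the passage cost?

In the flat form C8 lines up with C2, and C5 with C3. The twist of one ring against the other moves from about 80° through 6° in the transition structure to about 70°. At the transition state the dihedral angle C8-N4-C10-C3 comes to 178°. At the transition state, where C8 meets C2, H6···H2 is down to 1.89 Å. Where C5 passes C3, the nearest approach is S9···N7 at 2.58 Å. On the hinge itself, N4-C10 passes from 1.42 Å through 1.45 Å at the saddle to 1.42 Å, and the angle N4-C10-C3 goes from 118° through 124° at the saddle to 119°. The potential was built to copy ωB97M-V with def2-TZVPD. Now for the cost of the passage. Gas-phase electronic energy is meant, counted from the starting form. The path from the start to the saddle point climbs a 22.6 kcal/mol barrier. The barrier is that of one starting conformer. The end lies 1.8 kcal/mol above the start, with a barrier of 20.8 kcal/mol for the way back. A second flat form, C8 beside C3, was left out.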